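`c1c(F)ccc(c1)-c1c[n:4]c2nc(-c3ccc(cc3)OC)[nH]c2c1.C=C[CH2:3][Br:7]`

Two bonds are my business, N4-C3 and C3-Br7, so I write the reaction down: `c1c(F)ccc(c1)-c1c[n:4]c2nc(-c3ccc(cc3)OC)[nH]c2c1.C=C[CH2:3][Br:7]>>c1(-c2ccc(F)cc2)c[n+:4]([CH2:3]C=C)c2nc(-c3ccc(OC)cc3)[nH]c2c1.[Br-:7]`. N4-C3 forms. C3-Br7 breaks. I read the left side. N4 is a ring nitrogen of the substrate, bonded to two ring carbons. C3 is the methylene carbon of the allyl bromide, bonded to Br7. I read the right side. N4 now carries a formal positive charge, and Br7 stands alone as bromide. Good, I have the step.

What happens here is an SN2 attack on an alkyl halide by the ring nitrogen of a pyridine-type heteroarene.

Now my questions. How high does the barrier lie? Is that one number or several? Which kind of energy do I quote, and from which zero?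

I need an energy now, so I fix the terms. OrbMol v2 (a neural network potential) supplied both energies and geometries. For the numbers, gas-phase electronic energy is meant, measured from the isolated molecules, save where noted. The saddle point of this step stands at a barrier of 23.9 kcal/mol above the isolated molecules, in electronic energy. The path started from one starting conformer.

That is my bare number. I commit to it and move to the next kind of energy. The treatment of low modes after Grimme gives each vibration an entropy between that of a harmonic oscillator and that of a free rotor, the softer the vibration, the closer to the rotor, while zero-point energy and enthalpy stay harmonic. Free energy (low modes after Grimme, at 298 K and 1 atm) in place of electronic energy raises the barrier measured from the isolated molecules by 14.1 kcal/mol. The computation gives a barrier of 38.0 kcal/mol above the isolated molecules, in free energy.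

Next I ask about the zero. Do I count from the two molecules apart, or from the two partners held together? I switch the zero and get a barrier of 31.1 kcal/mol above the complex of the two partners, in electronic energy. The electronic barrier is 7.2 kcal/mol higher from the complex of both partners than from the isolated molecules. I keep that zero and change the kind of energy once more, which brings me to a barrier of 32.0 kcal/mol above the complex of the two partners, in free energy. The potential approximates ωB97M-V with def2-TZVPD.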